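Notes to self on one saddle point at several levels.

The drawing comes first: `N#CC[Se:5]CC#N.Clc1ccc([C:4](=[O:1])[O:8][OH:3])cc1>>N#CC[Se:5](CC#N)=[O:3].Clc1ccc([C:4]([OH:1])=[O:8])cc1`. Se5 carries two identical groups, each a methylene with a cyano group on it. On the other partner, O3 holds H3 and is bonded to O8. O8 sits on the carbonyl carbon C4, which also bears the doubly bonded O1 and a benzene ring with chlorine para to it. Reading across the arrow, Se5-O3 forms and H3-O1 forms, while O3-H3 breaks and O3-O8 breaks. As drawn, C4-O1 drops to a single bond and O8-C4 rises to a double bond.

The step drawn here, read from left to right, is an oxidation of a selenide to the selenoxide by a peracid.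

The saddle point and the minima on both sides were optimised at B3LYP-D3(BJ)/def2-SVP; every other level is a single point on those structures. How high is the barrier at each level? What does the reaction energy come to at each? How far does each barrier lie from the one at the level that found the structures?

Unless something else is named, an energy here is an electronic energy at B3LYP-D3(BJ)/def2-SVP in the gas phase and a barrier is counted from the separated molecules.

Start with the level behind the structures, where the calculation has a barrier that comes to 8.0 kcal/mol in electronic energy above the separated molecules at B3LYP-D3(BJ)/def2-SVP in the gas phase. Keeping the basis set, the next entry is a barrier that comes to 11.1 kcal/mol in electronic energy above the separated molecules at B3LYP/def2-SVP//B3LYP-D3(BJ)/def2-SVP in the gas phase. A different functional with a different basis set brings a barrier that comes to 22.3 kcal/mol in electronic energy above the separated molecules at M06-2X/6-31G(d)//B3LYP-D3(BJ)/def2-SVP in the gas phase. The remaining two levels share one basis set. The first of them has a barrier that comes to 19.5 kcal/mol in electronic energy above the separated molecules at ωB97M-V/def2-TZVP//B3LYP-D3(BJ)/def2-SVP in the gas phase. The second has a barrier that comes to 18.9 kcal/mol in electronic energy above the separated molecules at ωB97X-D/def2-TZVP//B3LYP-D3(BJ)/def2-SVP in the gas phase.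

Now the energy between the two sides of the arrow, in the same order of levels. The entry for the level behind the structures is a reaction energy of -23.8 kcal/mol in electronic energy between the separate, relaxed molecules of the two sides at B3LYP-D3(BJ)/def2-SVP in the gas phase. Then comes a reaction energy of -22.8 kcal/mol in electronic energy between the separate, relaxed molecules of the two sides at B3LYP/def2-SVP//B3LYP-D3(BJ)/def2-SVP in the gas phase. Next in line is a reaction energy of -19.5 kcal/mol in electronic energy between the separate, relaxed molecules of the two sides at M06-2X/6-31G(d)//B3LYP-D3(BJ)/def2-SVP in the gas phase. The pair with the shared basis set has a reaction energy of -27.5 kcal/mol in electronic energy between the separate, relaxed molecules of the two sides at ωB97M-V/def2-TZVP//B3LYP-D3(BJ)/def2-SVP in the gas phase for its first member. Its second member has a reaction energy of -30.0 kcal/mol in electronic energy between the separate, relaxed molecules of the two sides at ωB97X-D/def2-TZVP//B3LYP-D3(BJ)/def2-SVP in the gas phase.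

Back to the barrier, for the shifts, again level by level. The dispersion term gets its own line: at B3LYP-D3(BJ)/def2-SVP, in electronic energy, the D3(BJ) dispersion term lowers the barrier, counted from the separated molecules, by 3.1 kcal/mol. Next in the order: set against B3LYP-D3(BJ)/def2-SVP, M06-2X/6-31G(d)//B3LYP-D3(BJ)/def2-SVP raises the barrier, counted from the separated molecules, by 14.3 kcal/mol; both barriers are in electronic energy in the gas phase. Then the first of the pair: set against B3LYP-D3(BJ)/def2-SVP, ωB97M-V/def2-TZVP//B3LYP-D3(BJ)/def2-SVP raises the barrier, counted from the separated molecules, by 11.5 kcal/mol; both barriers are in electronic energy in the gas phase. And the second of the pair: set against B3LYP-D3(BJ)/def2-SVP, ωB97X-D/def2-TZVP//B3LYP-D3(BJ)/def2-SVP raises the barrier, counted from the separated molecules, by 10.9 kcal/mol; both barriers are in electronic energy in the gas phase.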